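On seeing `c1c(-c2occc2)c(-c2ccco2)n([C@@H]([C@@]([O-:8])([NH2+:6]CCC)OCC(F)(F)F)C(C)C)c1-c1ccccc1.[nH:4]1cccc[c:5]1=[O:3]>>c1ccc(-c2c(cc(n2[C@@H]([C@@](OCC(F)(F)F)([OH:8])[NH:6]CCC)C(C)C)-c2ccccc2)-c2occc2)o1.c1[n:4][c:5]([OH:3])ccc1`, the forecaster thought of the pyridone as a shuttle with two ends. In kind, the step is a proton relay by way of 2-pyridone that turns a zwitterionic tetrahedral adduct into the neutral form.

Notes to self on what the drawing gives. The substrate carries a formal plus charge on N6, which holds H6, and a formal minus charge on O8. Both N6 and O8 sit on one tetrahedral carbon, and that carbon also bears the trifluoroethoxy group. The pyridone has H4 on the ring nitrogen N4 and O3 double-bonded to C5, the neighbour of N4 in the six-membered ring. Two bonds form, O8-H4 and H6-O3. Two bonds break, N6-H6 and N4-H4. In the products O8 bears the former H4, N6 is neutral, and the ring carries the former H6 on O3.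

The forecaster reasoned that charge separation across a tetrahedral carbon should be very costly in the gas phase. It thought the trifluoroethoxy group would temper the oxyanion only slightly. The forecaster concluded that the substrate should sit in a shallow well. The forecaster judged that the partners would need little reorganisation, since weak contacts should hold them together in a cyclic array. The forecaster argued that O8 is a far stronger base than deprotonated N4 (probably a mistake, since the ammonium group on the same carbon makes O8 much less basic than a plain alkoxide), and that H4 should therefore be pulled toward O8. At the saddle point H4 should stand past its midpoint, nearer O8 than N4. The forecaster thought that the oxygen end should also come out short because that bond is intrinsically the shorter one. For the free-energy barrier, it expected zero-point losses in the stretching modes and a tightening of the cycle to shift the electronic value slightly.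

Now the calculation. OrbMol v2 (a neural network potential) gave both energies and geometries. Energies are gas-phase free energy (low modes treated after Grimme, at 298 K and 1 atm), counted from the reactant-side minimum; at the reactant end the molecules form one complex.

Geometry comes next, with the two bonds that break: the calculation shows N4-H4 measuring 1.05 Å at the reactant end of the path and N6-H6 at 1.05 Å at the start of the path. The pyridone's bond to H4 comes in at N4-H4 at 1.35 Å at the saddle point. The forecast of 1.35 Å for N4-H4 came out right to the printed digit. The other partner of H4 is O8, with O8-H4 measuring 1.16 Å at the saddle point. The forecast of 1.15 Å for O8-H4 proved 0.01 Å too short. H6 is the second proton, and the computed structure has N6-H6 measuring 1.12 Å at the saddle point and H6-O3 at 1.44 Å in the transition state. The two new bonds appear as O8-H4 at 0.99 Å at the product end of the path and H6-O3 at 1.00 Å in the path's last minimum.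

Wiberg bond orders were computed with GFN2-xTB. The H4 bonds carry a bond order of 0.37 for N4-H4 at the saddle and a bond order of 0.50 for O8-H4. The H6 bonds carry a bond order of 0.66 for N6-H6 and a bond order of 0.22 for H6-O3. In the pyridone ring the carbon-oxygen bond shows a bond order of 1.38 for O3-C5.

Energies last. The step comes with a reaction energy of -1.7 kcal/mol between the two end minima, where the products remain together as one complex. The saddle point gives a barrier of 2.0 kcal/mol. The blind guess of 2.0 kcal/mol for the barrier came out right to the printed digit. Just one starting conformer and arrangement of the partners was followed. The potential imitates ωB97M-V/def2-TZVPD. To agree with DFT on steps of this kind, the energy of the saddle point was lowered by three tenths of a kcal/mol.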